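Which bonds between the labelled atoms have to be made and broken in `COC(=O)[C@@:2]12C[C@@](C)(Cl)[C@@H:5]([CH:6]=[CH:1]1)[O:4][C:3]2=O>>COC(=O)[C:2]1=[CH:1][CH:6]=[CH:5][C@](C)(Cl)C1.O=[C:3]=[O:4]`? As drawn, from left to right, this step is a retro-Diels-Alder loss of carbon dioxide from the bicyclic adduct of a 2-pyrone and an alkene.

C2-C3 and C5-O4 break, and no bond forms between atoms that were apart. Both of these bonds belong to the lactone bridge of the reactant. That reactant has C2 and C5 as the bridgeheads of a bicyclic skeleton with three bridges of two atoms each: the alkene bridge of C1 and C6, the lactone bridge of C3 and O4, and a saturated bridge of a methylene group and a carbon bearing a methyl group and a chlorine atom. C2 carries the methyl ester group and is bonded to C1, C3 and the methylene carbon. C5 carries one hydrogen and is bonded to C6, O4 and the carbon bearing the chlorine atom. C3 is a carbonyl carbon, and C1 and C6 each carry one hydrogen.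

The product is a six-membered carbon ring, a cyclohexadiene. In it, C2-C1 rises to a double bond, C6-C5 rises to a double bond, and C1-C6 drops to a single bond. C2 now bears the ester group on one double bond, and C5 bears its hydrogen on the other. C3 and O4 depart as carbon dioxide, in which O4-C3 rises to a double bond.

On geometries from B3LYP-D3(BJ)/def2-SVP throughout: electronic energies in the gas phase, with barriers from the reactant at its lowest located minimum. Between B3LYP/def2-SVP and B3LYP-D3(BJ)/def2-SVP this step's barrier moves by -0.2 kcal/mol: from 29.4 kcal/mol to 29.2 kcal/mol. That move has a median of -0.3 kcal/mol in its class (244 steps computed alike) and runs from -0.7 kcal/mol to +0.2 kcal/mol in eight of ten: this step lies inside that span. In the median the class hardly moves, by -0.3 kcal/mol: what matters is the allowance; what carries over to a next step computed alike is the barrier at B3LYP/def2-SVP plus the class's median, with an allowance of 0.5 kcal/mol, as an estimate of the barrier at B3LYP-D3(BJ)/def2-SVP: of the steps counted, eight of ten or more bear that out. If nothing is added, this step's barrier at B3LYP/def2-SVP is 0.2 kcal/mol off the one at B3LYP-D3(BJ)/def2-SVP; adding the median gives 29.1 kcal/mol and leaves 0.1 kcal/mol: within the allowance. This step is itself among the 244 steps counted. This step's barrier is better taken from ωB97M-V/def2-TZVP, which on the same geometries gives 36.7 kcal/mol.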